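The bonds that have to be made and broken are read from the labelled reaction `COC(=O)[c:5]1c(=O)o[cH:2][cH:8][cH:7]1.C[C:4](Cl)=[CH2:3]>>COC(=O)[C@:5]12C(=O)O[C@H:2]([CH:8]=[CH:7]1)[CH2:3][C@:4]2(C)Cl`. The step drawn here, read from left to right, is a Diels-Alder reaction of a 2-pyrone with an alkene.

On the left stand two molecules. The pyrone `COC(=O)[c:5]1[cH:7][cH:8][cH:2]oc1=O` is a cyclic lactone: the ring oxygen links the ring carbonyl carbon to C2, the carbonyl carbon is bonded to C5, and the chain C5, C7, C8, C2 closes the ring, drawn with double bonds C5-C7 and C8-C2 and a single bond C7-C8. C5 carries a methyl ester group, and C2 carries one hydrogen. In the alkene `[CH2:3]=[C:4](C)Cl`, C3 is a methylene end, and C4 carries a chlorine atom and a methyl group. On the right stands one molecule, the bridged lactone `COC(=O)[C@]12C=C[C@H](C[C@]1(C)Cl)OC2=O`.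

Two new bonds appear there: C5-C4 joins the ester-bearing ring carbon to the chlorine-bearing alkene carbon, and C2-C3 joins the oxygen-bearing ring carbon to the methylene end. No bond is gone altogether. C4-C3 drops to a single bond, as do C5-C7 and C8-C2, and C7-C8 rises to a double bond. C5 and C2 are the two bridgeheads of the product, linked by three bridges of two atoms each: the lactone unit, C7-C8 and C4-C3. C5 has four carbon neighbours: the ester carbon, the ring carbonyl carbon, C7 and C4. C4 holds C5, C3, the methyl group and the chlorine atom, and C2 holds the ring oxygen, C8, C3 and its hydrogen.

By reaction energy is meant the difference between the separate, relaxed molecules of the two sides; both levels are run on one set of geometries, from B3LYP-D3(BJ)/def2-SVP; the comparison is of electronic energies in the gas phase. From M06-2X/def2-TZVP to ωB97M-V/def2-TZVP this step's reaction energy goes from -23.1 kcal/mol to -27.8 kcal/mol: a shift of -4.7 kcal/mol. For this class (317 counted steps), the median shift is -4.1 kcal/mol, with eight of ten between -4.7 kcal/mol and -3.5 kcal/mol; among those counted, this step lies at the lower end of that span. For a further step of this class, its reaction energy at M06-2X/def2-TZVP less 4.1 kcal/mol stands for the one at ωB97M-V/def2-TZVP, with a margin of 0.6 kcal/mol, that span's farthest reach from its median; what the margin covers is the shift's spread among the counted steps, not the error of either level. On this step: -23.1 kcal/mol less 4.1 kcal/mol gives -27.2 kcal/mol; at ωB97M-V/def2-TZVP the calculation gives -27.8 kcal/mol; 0.6 kcal/mol apart, inside the margin.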